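`Fc1cccc([C:4]#[N+:6][O-:3])c1.CO[C:2]#[CH:1]`

Draw the four reactions side by side and the left-hand partner stays the same. It is the nitrile oxide `Fc1cccc([C:4]#[N+:6][O-:3])c1`: an aryl ring with one fluorine sits on C4, C4 is tied to N6 by a triple bond, and N6 carries O3, with a positive charge drawn on N6 and a negative charge on O3. So C4 and O3 are the two ends of the reacting unit, and the aryl ring sits right on one of them.

The right-hand partner is a terminal alkyne, with a hydrogen on C1 and a group on C2. With methoxy as that group, the whole step looks like this: `Fc1cccc([C:4]#[N+:6][O-:3])c1.CO[C:2]#[CH:1]>>CO[c:2]1[c:4](-c2cccc(F)c2)[n:6][o:3][cH:1]1`. Two bonds form in it, C4-C2 and O3-C1, and the atoms C4, N6, O3, C1 and C2 close into a ring of five. C1 keeps its hydrogen and ends up between O3 and C2, while the group from C2 ends up beside the carbon that bears the aryl ring.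

Only the group on C2 changes from member to member. In `[CH:1]#[C:2]OC` and `[CH:1]#[C:2]OCC` that group is methoxy and ethoxy: an oxygen sits directly on C2, and the two differ by one extra carbon at the tail. In `[CH:1]#[C:2]COC`, with methoxymethyl, a carbon with two hydrogens stands between C2 and the ether oxygen, and that oxygen is one atom removed from the triple bond. In `[CH:1]#[C:2]C(F)(F)F`, with trifluoromethyl, C2 carries a carbon with three fluorines, and the group holds no oxygen at all. That gives three kinds of neighbour on C2: oxygen for methoxy and ethoxy, a carbon with hydrogens for methoxymethyl, and a carbon with fluorines for trifluoromethyl. In all four, the varied group sits on a reacting atom, and all four pass through a ring of five reacting atoms at the transition state.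

From the drawings alone, one would expect the pull or push of that group on the triple bond to set the order. The forecaster reasoned that O3 was the nucleophilic end of the nitrile oxide and that C4 was its electrophilic end. On this path O3 would have to attack C1, and that pairing should be most comfortable with an electron-poor C1. The forecaster expected that the trifluoromethyl group would withdraw electrons strongly and that it would lower the alkyne's empty orbital. It reasoned that the trifluoromethyl member would then have the lowest barrier. The forecaster judged that the ether oxygen of the methoxymethyl group stood too far off to polarise the triple bond. That member should sit second. The forecaster expected that an oxygen directly on C2 would donate electrons and concentrate them on C1. That should mismatch the polarity for the approach of O3, and the same donation should stabilise the starting alkyne. Methoxy and ethoxy should both have the highest barriers. The forecaster argued that the ethoxy group would make more contact with the aryl ring and that this would ease its barrier a little, so ethoxy should fall just below methoxy.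

Now the height each alkyne has to clear. Energies are given in electronic energy at ωB97M-V/def2-TZVP//B3LYP-D3(BJ)/def2-SVP in the gas phase and a barrier is counted from the separated molecules, unless something else is named. The blind forecast that the barriers would rise in the order the trifluoromethyl member, the methoxymethyl member, the ethoxy member and the methoxy member holds as far as the calculation tells them apart: in rising order of the barrier in electronic energy above the separated molecules at ωB97M-V/def2-TZVP//B3LYP-D3(BJ)/def2-SVP in the gas phase: the trifluoromethyl member, 11.0 kcal/mol; the methoxymethyl member, 14.2 kcal/mol; the methoxy member, 15.8 kcal/mol, and the ethoxy member, 16.0 kcal/mol, about the same. The series spans a range of 5.0 kcal/mol between the lowest and the highest value of the barrier in electronic energy above the separated molecules at ωB97M-V/def2-TZVP//B3LYP-D3(BJ)/def2-SVP in the gas phase in the series.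

A first quantity to set beside the barriers is the energy of the whole reaction. In rising order of the reaction energy in electronic energy between the separate, relaxed molecules of the two sides at ωB97M-V/def2-TZVP//B3LYP-D3(BJ)/def2-SVP in the gas phase: the trifluoromethyl member, -88.8 kcal/mol, and the ethoxy member, -87.9 kcal/mol, and the methoxy member, -87.9 kcal/mol, about the same; the methoxymethyl member, -85.7 kcal/mol.

The transition states themselves are the next place to look. The bond orders are of Wiberg's kind, in the IAO basis and the charges are IAO charges, at B3LYP-D3(BJ)/def2-SVP. The transition state is early in all four members.

Start with the new bond on C2. In the two members with oxygen on C2, the optimised structures have C4-C2 at 2.24 Å at the transition state of the methoxy member and C4-C2 at 2.24 Å at the transition state of the ethoxy member. The two members with carbon on C2 have C4-C2 at 2.28 Å at the transition state of the trifluoromethyl member and C4-C2 at 2.26 Å at the transition state of the methoxymethyl member.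

Bond order gives a second measure of how far each new bond has come. C4-C2 has made 22% of its change in bond order at the transition state of the methoxy member, and O3-C1 has made 18% of its change in bond order. C4-C2 has made 22% of its change in bond order at the transition state of the ethoxy member, and O3-C1 has made 18% of its change in bond order. Then the trifluoromethyl member. C4-C2 has made 20% of its change in bond order at the transition state of the trifluoromethyl member, and O3-C1 has made 20% of its change in bond order. At the transition state of the trifluoromethyl member, O3-C1 and C4-C2 are about equally far along. The methoxymethyl member gets the same reading. C4-C2 has made 21% of its change in bond order at the transition state of the methoxymethyl member, and O3-C1 has made 19% of its change in bond order. C4-C2 and O3-C1 are about equally far along at the transition state of the methoxymethyl member.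

Charges are the last thing to read, member against member. Start with the two atoms of the nitrile oxide that take up new bonds, C4 and O3. The calculation places 0.04 e on C4 at the transition state of the trifluoromethyl member and -0.29 e on O3. Beside that stand 0.02 e on C4 at the transition state of the methoxymethyl member and -0.30 e on O3. Then come 0.03 e on C4 at the transition state of the methoxy member and -0.28 e on O3. The remaining member has 0.03 e on C4 at the transition state of the ethoxy member and -0.28 e on O3.

Now the alkyne carbon that carries the varied group. In rising order of the charge on C2 at the transition state: the trifluoromethyl member, -0.15 e; the methoxymethyl member, -0.10 e; the ethoxy member, 0.11 e, and the methoxy member, 0.11 e, about the same. Does the charge on C2 go along with the barrier here? Among the four members, in every pair that differs in both, the lower barrier in electronic energy above the separated molecules at ωB97M-V/def2-TZVP//B3LYP-D3(BJ)/def2-SVP in the gas phase goes with the more negative charge on C2 at the transition state.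

Now C1, the alkyne carbon with the hydrogen. In rising order of the charge on C1 at the transition state: the ethoxy member, -0.28 e, and the methoxy member, -0.28 e, about the same; the methoxymethyl member, -0.17 e; the trifluoromethyl member, -0.11 e. And does the charge on C1 go along with the barrier? Among the four members, in every pair that differs in both, the lower barrier in electronic energy above the separated molecules at ωB97M-V/def2-TZVP//B3LYP-D3(BJ)/def2-SVP in the gas phase goes with the less negative charge on C1 at the transition state.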